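What sits on the reacting atoms can be read directly off the reaction as drawn: `[CH:4]#[N+:6][NH-:7].COC[C:3](C)=[CH2:2]>>COC[C@@:3]1(C)[CH:4]=[N:6][NH:7][CH2:2]1`. The step drawn here, read from left to right, is a 1,3-dipolar cycloaddition of a nitrile imine to an alkene. In the nitrile imine, `[CH:4]#[N+:6][NH-:7]`, the reacting chain runs from C4 through N6 to N7. C4 carries one hydrogen and is joined to N6 by a triple bond; N6 bears the formal positive charge and has no substituent beyond its two chain neighbours; N7, joined to N6 by a single bond, bears one hydrogen and the formal negative charge. Neither end of this chain carries a carbon group. The alkene, `COC[C:3](C)=[CH2:2]`, is unsymmetrically substituted at its double bond. C2 is a methylene end with two hydrogens. C3 carries no hydrogen and bears two groups: a methyl group and a methoxymethyl group. The methylene carbon of the methoxymethyl group is attached directly to C3, which places the ether oxygen two bonds from that reacting atom. The oxygen in turn bears a methyl group. Two bonds form: C4-C3 joins the hydrogen-bearing end of the nitrile imine to the disubstituted alkene carbon, and N7-C2 joins the nitrogen end to the methylene end. C4-N6 goes from a triple to a double bond, and C3-C2 drops to a single bond. At the saddle point the reacting atoms form a ring of five atoms. The product, `COC[C@@:3]1(C)[CH:4]=[N:6][NH:7][CH2:2]1`, holds a new five-membered ring and no formal charge; C3 is now a drawn stereocentre bearing the methyl and methoxymethyl groups, C4 keeps its hydrogen, N7 its hydrogen and C2 its two hydrogens. Counted from the separated molecules: electronic energies, gas phase, geometries from B3LYP-D3(BJ)/def2-SVP throughout. At B3LYP-D3(BJ)/def2-SVP this step's barrier is 4.9 kcal/mol, at ωB97M-V/def2-TZVP 8.4 kcal/mol: a move by +3.5 kcal/mol. Its class, 173 steps computed alike, has a median of +3.7 kcal/mol for that change, with eight of ten from +3.0 kcal/mol to +5.3 kcal/mol: this step lies inside that span. Add the class's median to a barrier at B3LYP-D3(BJ)/def2-SVP: in eight of ten or more of these steps the sum lay within 1.6 kcal/mol of the barrier at ωB97M-V/def2-TZVP; on a next step of the class allow for as much. This step's own sum, 8.6 kcal/mol, misses its barrier at ωB97M-V/def2-TZVP by 0.2 kcal/mol: within the allowance; with nothing added the two barriers lie 3.5 kcal/mol apart; this step is one of the 173 steps counted.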